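What sits on or next to the reacting atoms? The step is drawn as `C[C@:1]12[CH:7]=[CH:8][C@H:5]([O:3][C:10]1=O)[C:2](CO)=[CH:4]2>>C[c:1]1[cH:7][cH:8][cH:5][c:2](CO)[cH:4]1.O=[C:10]=[O:3]`. C1 is a bridgehead carbon bearing a methyl group. C5, the other bridgehead, bears a hydrogen and stands next to C2, which carries a hydroxymethyl group.

As drawn, from left to right, this step is a retro-Diels-Alder loss of carbon dioxide from the bicyclic adduct of a 2-pyrone and an alkyne.

Which bridges join C1 and C5? There are three, each of two atoms: the double bond C7-C8, the double bond C2-C4, and the bridge of O3 and C10. In that last bridge C10 is a carbonyl carbon bonded to C1, and O3 is bonded to C5.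

Which bonds are lost? Two bonds break, C1-C10 and C5-O3. The bridge of O3 and C10 leaves as carbon dioxide, `O=[C:10]=[O:3]`, and O3-C10 rises to a double bond.

What is new in the other product, `C[c:1]1[cH:7][cH:8][cH:5][c:2](CO)[cH:4]1`? C1, C7, C8, C5, C2 and C4 now make up a benzene ring. C1 now bears only the methyl group beyond its ring neighbours, and C5 only a hydrogen.

Both barriers are electronic energies in the gas phase, counted from the reactant at its lowest located minimum, on geometries from B3LYP-D3(BJ)/def2-SVP. This step's barrier reads 20.6 kcal/mol at M06-2X/def2-TZVP and 20.4 kcal/mol at ωB97M-V/def2-TZVP, a move by -0.2 kcal/mol. Over 357 steps of the class, computed alike, that change has a median of -0.4 kcal/mol; its middle eight tenths run from -0.7 kcal/mol to -0.1 kcal/mol: this step lies inside that span. The barrier at ωB97M-V/def2-TZVP of a next step computed alike is estimated by its barrier at M06-2X/def2-TZVP with the class's median added, give or take 0.3 kcal/mol: the sum lay that near in eight of ten or more of the steps counted. This step's own barriers, 20.6 kcal/mol at M06-2X/def2-TZVP and 20.4 kcal/mol at ωB97M-V/def2-TZVP, differ by 0.2 kcal/mol; the class's median added gives a sum of 20.2 kcal/mol, 0.2 kcal/mol away: within the allowance. This step belongs to the 357 steps counted.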